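What happens to this ring in the step below, and how high is its barrier?

Start with the structures of the step: `C[c:9]1[n:7][n:8][n:1](-c2ccccc2C=O)[n:4]1>>C[C:9]#[N+:4][N-:1]c1ccccc1C=O.[N:7]#[N:8]`. On the left stands a five-membered ring of one carbon and four nitrogens. C9 is the ring carbon, and it carries a methyl group. N1 carries a benzene ring, and that benzene ring bears an aldehyde group on the carbon next to the one bonded to N1. The ring neighbours of N1 are N4 and N8, and the ring neighbours of C9 are N4 and N7. N4 is therefore bonded to both substituted ring atoms. N7 and N8 are bonded to each other, and neither carries a group.

Now read the right-hand side. N7 and N8 appear there as a molecule of dinitrogen, `N#N`. The rest is the open chain `C[C:9]#[N+:4][N-:1]c1ccccc1C=O`. In that chain the methyl group stands on C9, N4 bears a formal plus charge, and N1 bears a formal minus charge and keeps its benzene ring. Of the five ring atoms, three stay in the chain and two leave as dinitrogen.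

Two ring bonds must go for this to happen: C9-N7 breaks, and N1-N8 breaks. C9-N4 becomes the triple bond of the chain, and N8-N7 becomes the triple bond of dinitrogen. Neither the aldehyde group nor the methyl group carries a bond that changes. One ring thus gives two molecules. What remains to ask is the height of the saddle point on the way from the ring to these two products.

Each number in a solvent rests on single points at the gas-phase geometries, in electronic energy at B3LYP-D3(BJ)/def2-SVP, and is set against the gas phase; the barrier is counted from the minimum at the reactant end of the path; up to 0.5 kcal/mol counts as about the same. For the opening of this ring, the calculation arrives at a barrier of 34.6 kcal/mol in the gas phase. Acetonitrile raises the barrier by 3.5 kcal/mol in the conductor-like model and raises it by 4.8 kcal/mol in SMD. Toluene raises the barrier by 1.9 kcal/mol in the conductor-like model and raises it by 2.9 kcal/mol in SMD. Of the two solvents in the conductor-like model, acetonitrile gives the higher barrier, by 1.6 kcal/mol. The charges are IAO charges. The labelled atoms are C9, N1, N4, N7 and N8, the ring atoms of the reactant as drawn; C9-N7 and N1-N8 break, and C9-N4 and N8-N7 become the triple bonds of the products. At the transition state the labelled atoms bear 0.44 e less charge, signs aside, than at the reactant end of the path. Take 100 steps computed alike whose labelled atoms bear over 0.10 e less charge, signs aside, at the transition state: acetonitrile in the conductor-like model lowers the barrier in 31 of them, leaves it about the same in 35 and raises it in 34; this step is among the 34 with the higher barrier; in SMD acetonitrile raises this step's barrier.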